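`C[C:2](=O)[O:8]/[C:5](C)=[N:4]/C1CCCC1`

Start with the left-hand structure. C2 is the carbonyl carbon of an acetyl group, and it sits on O8. O8 is joined to C5, which carries a methyl group and a double bond to N4. N4 bears a cyclopentyl ring. Here is the step as drawn: `C[C:2](=O)[O:8]/[C:5](C)=[N:4]/C1CCCC1>>C[C:2](=O)[N:4](C1CCCC1)[C:5](C)=[O:8]`. The step drawn here, read from left to right, is a Mumm rearrangement.

Which bonds must change? N4-C2 forms and O8-C2 breaks, so the acetyl group moves from oxygen to nitrogen. C5-O8 rises to a double bond, and C5-N4 drops to a single bond.

What would you expect from these structures alone? The forecaster pictured a cyclic transition state through N4, C2, O8 and C5. It reasoned that this ring should be costly because the angles at N4 and O8 would sit away from their preferred values. It also reasoned that N4 should be a poor nucleophile, on the mistaken premise that its lone pair would be partly shared with the neighbouring carbon-oxygen system; in the reactant that lone pair lies in the plane of the C=N group, outside the π system. The cyclopentyl group on N4 was thought to add a further cost. The forecaster judged that these costs should all land on the barrier. For the end of the step, the forecaster argued that the product should be favoured because the lone pair on N4 would be shared by two carbonyl groups. It also reasoned that the carbonyl should be the stronger double bond. The forecaster concluded that the step should run downhill.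

So how high is the climb? Barriers are counted from the reactant at its lowest located minimum; unless something else is named they are given in electronic energy, in the gas phase, at ωB97M-V/def2-TZVP//B3LYP-D3(BJ)/def2-SVP. On that footing the calculation gives a barrier of 18.6 kcal/mol in electronic energy above the reactant at its lowest located minimum at ωB97M-V/def2-TZVP//B3LYP-D3(BJ)/def2-SVP in the gas phase. The blind forecast of 30.0 kcal/mol for the barrier in electronic energy above the reactant at its lowest located minimum at ωB97M-V/def2-TZVP//B3LYP-D3(BJ)/def2-SVP in the gas phase was 11.4 kcal/mol too high.

That is one number, and you can quote the same saddle point in other kinds of energy. With zero-point energy you have a barrier of 17.9 kcal/mol in electronic energy with zero-point energy above the reactant at its lowest located minimum at ωB97M-V/def2-TZVP//B3LYP-D3(BJ)/def2-SVP in the gas phase. Enthalpy brings a barrier of 17.4 kcal/mol in enthalpy above the reactant at its lowest located minimum at ωB97M-V/def2-TZVP//B3LYP-D3(BJ)/def2-SVP in the gas phase. And free energy? The harmonic treatment yields a barrier of 20.3 kcal/mol in free energy (harmonic, 1 atm) above the reactant at its lowest located minimum at ωB97M-V/def2-TZVP//B3LYP-D3(BJ)/def2-SVP in the gas phase. Grimme's handling of the low modes gives a barrier of 19.0 kcal/mol in free energy (low modes after Grimme, 1 atm) above the reactant at its lowest located minimum at ωB97M-V/def2-TZVP//B3LYP-D3(BJ)/def2-SVP in the gas phase.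

The standard state of a free energy for a dissolved species is the fixed reference concentration at which every species is taken to stand. On that reference you get a barrier of 20.3 kcal/mol in free energy (harmonic, 1 M) above the reactant at its lowest located minimum at ωB97M-V/def2-TZVP//B3LYP-D3(BJ)/def2-SVP in the gas phase. With the low modes treated as before, the figure is a barrier of 19.0 kcal/mol in free energy (low modes after Grimme, 1 M) above the reactant at its lowest located minimum at ωB97M-V/def2-TZVP//B3LYP-D3(BJ)/def2-SVP in the gas phase.

Now hold the geometries fixed and change the method. Keeping the structures of the saddle point and of the minima on both sides as B3LYP-D3(BJ)/def2-SVP gave them, the barrier in electronic energy above the reactant at its lowest located minimum in the gas phase is 16.5 kcal/mol at B3LYP-D3(BJ)/def2-SVP, 16.8 kcal/mol at B3LYP-D3(BJ)/6-31G(d), 17.3 kcal/mol at B3LYP-D3(BJ)/def2-TZVP, 20.0 kcal/mol at M06-2X/6-311+G(d,p) and 18.6 kcal/mol at ωB97M-V/def2-TZVP. What does each change come to, measured from the level of the geometries? In electronic energy in the gas phase, the change from B3LYP-D3(BJ)/def2-SVP to B3LYP-D3(BJ)/6-31G(d)//B3LYP-D3(BJ)/def2-SVP moves the barrier, counted from the reactant at its lowest located minimum, by 0.3 kcal/mol, which counts as about the same. Next, in electronic energy in the gas phase, the change from B3LYP-D3(BJ)/def2-SVP to B3LYP-D3(BJ)/def2-TZVP//B3LYP-D3(BJ)/def2-SVP moves the barrier, counted from the reactant at its lowest located minimum, by 0.8 kcal/mol, which counts as about the same. Then, in electronic energy in the gas phase, the change from B3LYP-D3(BJ)/def2-SVP to M06-2X/6-311+G(d,p)//B3LYP-D3(BJ)/def2-SVP raises the barrier, counted from the reactant at its lowest located minimum, by 3.5 kcal/mol.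

Where does the step lead? The path shows a reaction energy in electronic energy between the minima at the two ends of the path at B3LYP-D3(BJ)/def2-SVP in the gas phase that comes to -17.7 kcal/mol. The calculation also yields a reaction energy in electronic energy between the minima at the two ends of the path at ωB97M-V/def2-TZVP//B3LYP-D3(BJ)/def2-SVP in the gas phase that comes to -15.5 kcal/mol. The step has a reaction energy in electronic energy between the separate, relaxed molecules of the two sides at ωB97M-V/def2-TZVP//B3LYP-D3(BJ)/def2-SVP in the gas phase that comes to -13.4 kcal/mol. The blind forecast of -12.0 kcal/mol for the reaction energy in electronic energy between the separate, relaxed molecules of the two sides at ωB97M-V/def2-TZVP//B3LYP-D3(BJ)/def2-SVP in the gas phase was 1.4 kcal/mol too high, which counts as a hit.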